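The bromo member: `C/[CH:9]=[CH:10]/Br.O=[N+]([O-])c1ccc([C:7](=[O:3])[O:8][OH:5])cc1>>C[C@H:9]1[C@H:10](Br)[O:5]1.O=[N+]([O-])c1ccc([C:7]([OH:3])=[O:8])cc1`

The methyl member: `C/[CH:9]=[CH:10]/C.O=[N+]([O-])c1ccc([C:7](=[O:3])[O:8][OH:5])cc1>>C[C@@H:9]1[C@@H:10](C)[O:5]1.O=[N+]([O-])c1ccc([C:7]([OH:3])=[O:8])cc1`

Read from left to right, both reactions drawn here are of one class: each is an epoxidation of an alkene by a peracid (the Prilezhaev reaction).

The oxidant is common to both reactions: a benzene ring that carries a nitro group and, para to it, a peroxy acid chain in which C7 is double-bonded to O3 and single-bonded to O8, O8 is bonded to O5, and O5 bears H5. The bond changes are common to both as well. C9-O5, C10-O5 and H5-O3 form, while O5-H5 and O5-O8 break. C9-C10 drops to a single bond, O8-C7 rises to a double bond and C7-O3 drops to a single bond.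

The alkene of the bromo member is a bromopropene, and that of the methyl member is a butene. In each, C9 carries a methyl group, and the substituents on C9 and C10 stand trans across the double bond. The one group that is changed is the group on C10: a bromine atom in the bromo member, a methyl group in the methyl member. It sits directly on a reacting atom: C10 is one of the two alkene carbons and gains the bond to O5.

Each reaction gives an epoxide and a carboxylic acid. The epoxide has a three-membered ring of two carbons and one oxygen. The bromo member gives a bromo epoxide, and the methyl member gives a dimethyl epoxide. The acid, para-nitrobenzoic acid, is common to both, with O8 as its carbonyl oxygen and the former H5 on O3.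

Every barrier below is an electronic energy at B3LYP-D3(BJ)/def2-SVP; the geometries come from the gas phase for both media; which barrier is the lower is said only for gaps over 1.0 kcal/mol; a barrier means, for both members, the height above the separated molecules.

The barriers in the gas phase are 12.2 kcal/mol for the bromo member and 7.6 kcal/mol for the methyl member; the methyl member's is the lower by 4.6 kcal/mol.

The bromo member's barrier stands at 10.7 kcal/mol and the methyl member's at 5.9 kcal/mol in a conductor-like polarizable continuum model of acetonitrile; between the two lies a gap of 4.8 kcal/mol, the methyl member being the lower.

The change from the gas phase to the conductor-like model of acetonitrile moves the bromo member's barrier by -1.5 kcal/mol and the methyl member's by -1.7 kcal/mol; the gap between the two, counted as the methyl member's barrier less the bromo member's, changes from -4.6 kcal/mol to -4.8 kcal/mol, by 0.2 kcal/mol.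

For the 539 pairs counted in this class, which 397 reactions make up, by size, the median move is 1.7 kcal/mol for a barrier and 0.5 kcal/mol for a gap, and eight gaps of ten move by 1.3 kcal/mol or less; among the 380 pairs with a called gap in the gas phase the order is the same in the conductor-like model of acetonitrile for 320, the other way round for 3 and too close to call for 57; this pair is one of those counted.

Should a further pair of this class come up, carry the gap over from the gas phase to the conductor-like model of acetonitrile unchanged and allow 1.3 kcal/mol, which covers eight cases of ten; a single barrier is another matter: its median move, 1.7 kcal/mol, is at least twice the gap's, 0.5 kcal/mol; what is counted is what the change of medium does to a pair's gap, not the error of the continuum model.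

With 0.2 kcal/mol, the move of this pair's gap lies within the allowance of 1.3 kcal/mol; the pair's order holds: the methyl member has the lower barrier in the gas phase and in the conductor-like model of acetonitrile.

How often such an estimate holds was counted on some computed cases of the class; for further cases it may hold less often.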